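`O=[C:5]=[CH:7]F.FC(F)(F)c1cccc([CH:3]=[O:1])c1`

The bonds at stake are C7-C3, C5-O1, C7-C5 and C3-O1, and all four stand in `O=[C:5]=[CH:7]F.FC(F)(F)c1cccc([CH:3]=[O:1])c1>>O=[C:5]1[C@@H:7](F)[C@H:3](c2cccc(C(F)(F)F)c2)[O:1]1`.

As drawn, from left to right, this step is a [2+2] cycloaddition of a ketene with a carbonyl compound to a beta-lactone.

Which of the four are new? C7-C3 and C5-O1 are the two bonds that form. On the left, C7 and C3 sit in separate molecules, and so do C5 and O1.

What becomes of the other two? C7-C5 drops to a single bond. C3-O1 drops to a single bond as well. Nothing breaks outright: every pair of atoms joined on the left is still joined on the right, and the product holds all the atoms of both molecules.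

What does the ketene bring to the reacting atoms? In `O=[C:5]=[CH:7]F`, C5 stands between two double bonds, one to an unlabelled oxygen and one to C7. C7 carries one fluorine and one hydrogen. C5 carries nothing beyond those two neighbours, so the fluorine sits on C7 and stands next to C5.

What does the other molecule bring? The aldehyde `FC(F)(F)c1cccc([CH:3]=[O:1])c1` offers C3 and O1, joined by a double bond. C3 carries one hydrogen and an aryl ring. O1 carries nothing else. The aryl ring has a trifluoromethyl group in the meta position, counted from the ring carbon that holds C3.

What stands on the right? The product `O=C1O[C@@H](c2cccc(C(F)(F)F)c2)[C@@H]1F` contains a four-membered ring of three carbons and one oxygen.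

How are the atoms arranged in it? Going round, one meets C5, C7, C3 and O1, and then C5 again. C5 keeps its double bond to the unlabelled oxygen. C7 keeps its fluorine and its hydrogen. C3 keeps its hydrogen and the aryl ring with the trifluoromethyl group. O1 now has two single bonds, one to C3 and one to C5.

Which end meets which? The drawing fixes the pairing: C7 meets C3, and C5 meets O1. The carbon bearing fluorine and the carbon bearing the aryl ring thus end up as neighbours, and both are stereocentres as drawn.

A bond's progress is the share made of its change in Wiberg bond order from end to end of the path; the energies, electronic, in the gas phase, at B3LYP-D3(BJ)/def2-SVP, count from the complex of the two partners.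

The barrier comes to 13.4 kcal/mol, the reaction energy to -31.9 kcal/mol.

At the saddle point C7-C3 measures 2.57 Å (bond order 0.18) and C5-O1 measures 1.76 Å (bond order 0.44).

At the saddle point the two forming bonds have come 29% of their way on the mean; its class, 342 steps computed alike, has a median of 34%, with eight of ten from 29% to 41%: this step lies at the lower edge of that span, within a point of its end.

Of these steps the half with a reaction energy of -30.7 kcal/mol or under has its saddle points at a median of 32%, the other half at 36%: 4 points apart, the more downhill half the less far along, but step by step the tie is weak (a correlation of +0.33 between reaction energy and progress; under +0.50): in this class the two halves do not part clearly; this step is of the more downhill half.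

Three classes computed alike, in the order of their median reaction energies, each with that median and with the median of how far the bonds have come at its saddle points: a Diels-Alder reaction, 3,848 steps: -34.9 kcal/mol, 35%; this step's class, 342 steps: -30.7 kcal/mol, 34%; a [2+2] cycloreversion of a beta-lactone to a ketene and a carbonyl compound, 143 steps: +25.4 kcal/mol, 62%.

On a next step of this step's class allow for 7 points to either side of the class's median: eight of ten or more of its steps lie within that.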